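`C[n:8]1[n:5][n:6][c:1](-c2ccc(-c3ccoc3)o2)[n:3]1`

Look at C1-N6 and N8-N5 in this reaction: `C[n:8]1[n:5][n:6][c:1](-c2ccc(-c3ccoc3)o2)[n:3]1>>C[N-:8][N+:3]#[C:1]c1ccc(-c2ccoc2)o1.[N:5]#[N:6]`. As drawn, from left to right, this step is a loss of dinitrogen from a 2-substituted tetrazole to a nitrile imine.

What do you have on the left? One molecule, `C[n:8]1[n:5][n:6][c:1](-c2ccc(-c3ccoc3)o2)[n:3]1`, built on a five-membered ring of four nitrogens and one carbon. Walk round it: C1, N3, N8, N5, N6, and back to C1. What sits on those atoms? N8 carries a methyl group. C1 carries a furan ring, joined through a carbon next to the furan oxygen. The other carbon next to that oxygen bears a second furan ring, attached through a carbon one atom removed from its own oxygen. N3, N5 and N6 carry nothing beyond their ring bonds.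

And on the right? You have two molecules. The small one, `[N:5]#[N:6]`, is dinitrogen: N5 and N6 alone, with N5-N6 drawn as a triple bond. The large one, `C[N-:8][N+:3]#[C:1]c1ccc(-c2ccoc2)o1`, is an open chain: the methyl group on N8, then N3, then C1 with its furan substituent. Which bonds are gone? Two bonds break, C1-N6 and N8-N5. Which are new? None joins two atoms that were apart in the ring. In the chain, C1-N3 is drawn as a triple bond. N3-N8 is drawn as a single bond, with a formal negative charge on N8 and a formal positive charge on N3.

Electronic energies in the gas phase are used throughout; only the level of the energy changes: the geometries are those of B3LYP-D3(BJ)/def2-SVP; reaction energies are differences between the separate, relaxed molecules of the two sides. This step's reaction energy reads 24.0 kcal/mol at B3LYP-D3(BJ)/def2-SVP and 16.9 kcal/mol at B3LYP-D3(BJ)/def2-TZVP; the shift is -7.1 kcal/mol. For this class (274 counted steps), shifts run from -7.6 kcal/mol to -6.4 kcal/mol in eight cases of ten, with a median of -7.1 kcal/mol; this step is among those counted and lies inside that span. With a further step of this class in hand, take 7.1 kcal/mol off its reaction energy at B3LYP-D3(BJ)/def2-SVP to estimate the one at B3LYP-D3(BJ)/def2-TZVP, allowing 0.7 kcal/mol, as far as that span reaches from the median; what the margin covers is the shift's spread among the counted steps, not the error of either level. Worked on this step, 24.0 kcal/mol less 7.1 kcal/mol makes 16.9 kcal/mol: the value at B3LYP-D3(BJ)/def2-TZVP, to the tenth.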